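What barrier do two kinds of calculation give for the step `CCC[C:5]1=[C:8](C)[CH2:10][CH:4]=[CH:6][CH2:7]1>>CCC[c:5]1[c:8](C)[cH:10][cH:4][cH:6][cH:7]1.[H][H]`, and what is to be allowed for on a next step of its class?

H10-H7 has to be made, and H10-C10 and C7-H7 have to be broken. The step drawn here, read from left to right, is a loss of dihydrogen from a cyclohexa-1,4-diene to an arene. The diene `CCC[C:5]1=[C:8](C)[CH2:10][CH:4]=[CH:6][CH2:7]1` is a six-membered carbon ring with drawn double bonds C8-C5 and C6-C4. C5 carries a propyl group and C8 a methyl group. C10 and C7 stand opposite each other in the ring, and each is a methylene group: C10 lies between C8 and C4, C7 between C5 and C6. H10 is one of the hydrogens on C10, and H7 is one of those on C7. These two hydrogens leave from different carbons and join as dihydrogen, `[H][H]`. C10-C8, C10-C4, C5-C7 and C7-C6, drawn single in the diene, gain double-bond character, and C8-C5 and C6-C4 become bonds of a new benzene ring, `CCC[c:5]1[cH:7][cH:6][cH:4][cH:10][c:8]1C`, in which C10 and C7 each bear one hydrogen.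

Electronic energies in the gas phase, barriers from the reactant at its lowest located minimum; both levels on geometries from B3LYP-D3(BJ)/def2-SVP. From B3LYP-D3(BJ)/def2-SVP to B3LYP-D3(BJ)/def2-TZVP this step's barrier goes from 45.3 kcal/mol to 45.7 kcal/mol: by +0.4 kcal/mol. That move has a median of +0.4 kcal/mol in its class (100 steps computed alike) and runs from +0.2 kcal/mol to +0.6 kcal/mol in eight of ten: this step lies inside that span. For a next step of this class computed alike: add the class's median to the barrier at B3LYP-D3(BJ)/def2-SVP and allow for 0.2 kcal/mol: in eight of ten or more of these steps the sum lay that near the barrier at B3LYP-D3(BJ)/def2-TZVP. For this step the sum of 45.3 kcal/mol and the median is 45.7 kcal/mol; the barrier at B3LYP-D3(BJ)/def2-TZVP is 45.7 kcal/mol, 0.0 kcal/mol away, within the allowance; without the median the distance is 0.4 kcal/mol. This step is itself among the 100 steps counted.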